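`[Cl:5][C:6][Cl:4].CC(C)(C(F)(F)F)[C:9]#[CH:2]>>CC(C)(C(F)(F)F)[C:9]1=[CH:2][C:6]1([Cl:5])[Cl:4]`

`[Cl:5][C:6][Cl:4].CC(C)(c1cccc([N+](=O)[O-])c1)[C:9]#[CH:2]>>CC(C)(c1cccc([N+](=O)[O-])c1)[C:9]1=[CH:2][C:6]1([Cl:5])[Cl:4]`

One class holds both reactions shown: taken from left to right as drawn, either one is an addition of a singlet carbene to an alkyne (a cyclopropene forms).

The same carbene stands on the left-hand side of both reactions: C6 carrying the two chlorines, Cl4 and Cl5, and nothing else. Beside it in each case stands a terminal alkyne, with C2 as the end carbon that holds a hydrogen and C9 as the inner carbon. C9 is bonded to a quaternary carbon that carries two methyl groups. On the right-hand side of each reaction stands a single molecule, a cyclopropene. Its ring has three carbons. The changes in bonding are the same for the trifluoromethyl member and the 3-nitrophenyl member. Two bonds form, C6-C2 and C6-C9, and neither exists on the left-hand side. C2-C9, drawn as a triple bond on the left-hand side, is drawn as a double bond on the right-hand side. C6 is now the ring carbon bearing both chlorines. No connection between atoms is drawn as gone. The one group that is changed is the third substituent on the quaternary carbon: a trifluoromethyl group in the trifluoromethyl member, a 3-nitrophenyl group in the 3-nitrophenyl member. On both sides of each reaction that group sits further off from the atoms whose bonds change: the quaternary carbon stands between it and C9.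

Reactants and products keep the structures optimised at B3LYP-D3(BJ)/def2-SVP, at whichever level their energy is computed; one definition serves both members: right-hand side less left-hand side, taken between the separate, relaxed molecules of the two sides; which member has the lower, that is the more negative, reaction energy is said only for differences above 1.0 kcal/mol; only the level changes; the reaction energies stay electronic and in the gas phase.

For the reaction energy at B3LYP/def2-SVP the calculation returns -67.8 kcal/mol for the trifluoromethyl member and -66.7 kcal/mol for the 3-nitrophenyl member: the trifluoromethyl member is lower in reaction energy by 1.1 kcal/mol.

The reaction energies at B3LYP-D3(BJ)/def2-SVP are -74.4 kcal/mol (the trifluoromethyl member) and -74.2 kcal/mol (the 3-nitrophenyl member): too close to call, the difference being 0.2 kcal/mol.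

The 3-nitrophenyl member's reaction energy less the trifluoromethyl member's equals the energy of an exchange on paper, in which the 3-nitrophenyl member's reaction runs forwards and the trifluoromethyl member's backwards.

As the level changes, the trifluoromethyl member's reaction energy shifts by -6.6 kcal/mol, the 3-nitrophenyl member's by -7.5 kcal/mol: the difference goes from +1.1 kcal/mol to +0.2 kcal/mol, a change of 0.9 kcal/mol.

The count for this class covers 177 pairs built from 135 reactions: a pair's difference changes by a median of 0.4 kcal/mol, against 4.7 kcal/mol for a reaction energy alone, both as sizes; in eight pairs out of ten the change is 1.0 kcal/mol or less; a lower member is named at B3LYP/def2-SVP in 55 pairs; at B3LYP-D3(BJ)/def2-SVP that member stays lower in 42, gives way in 1, and the call is too close in 12; this pair was itself counted.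

For a pair of the class that was not counted, carry the difference at B3LYP/def2-SVP over unchanged; eight times out of ten the difference at B3LYP-D3(BJ)/def2-SVP lies within 1.0 kcal/mol of that; of the 55 ranked pairs the ranking survives in 42; one reaction energy alone shifts by 4.7 kcal/mol in the median, at least double the 0.4 kcal/mol of a difference; whether either level is right in itself, these counts do not say.

For this pair the rule is off by 0.9 kcal/mol, a miss within the 1.0 kcal/mol that covers eight pairs in ten; the ranking that can be given at B3LYP/def2-SVP, with the trifluoromethyl member lower, is too close to call at B3LYP-D3(BJ)/def2-SVP.

How often such an estimate holds was counted on some computed cases of the class; for further cases it may hold less often.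

The reaction energies are better taken from ωB97M-V/def2-TZVP, which on the same geometries gives -68.4 kcal/mol for the trifluoromethyl member and -68.0 kcal/mol for the 3-nitrophenyl member.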